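Start with what you can read off the drawing, `[CH:3]#[N+:5][S-:8].c1coc([CH:1]=[O:2])n1>>c1coc([C@H:1]2[CH:3]=[N:5][S:8][O:2]2)n1`. In the sulfur-bearing partner, C3 carries one hydrogen and a triple bond to N5, and N5 carries S8. On C1 of the other partner you find a hydrogen, a double bond to O2 and an oxazole ring, joined through the ring carbon that lies between its oxygen and its nitrogen. As drawn, from left to right, this step is a 1,3-dipolar cycloaddition of a nitrile sulfide to a carbonyl group. This way round is one of two ways in which these two partners could add; calculation alone does not settle which way such partners take in an experiment.

What are you looking at on the left? An open chain of three heavy atoms, C3, N5 and S8, with a positive formal charge on N5 and a negative one on S8, and beside it an aldehyde. And on the right? One neutral molecule, built on a five-membered ring of C1, C3, N5, S8 and O2. Which bonds are new? C3-C1 forms, joining the aldehyde carbon to the carbon end of the chain, and S8-O2 forms, joining the sulfur to the carbonyl oxygen. Which are gone? C1-O2 drops to a single bond, and C3-N5, a triple bond on the left, stands as a double bond in the ring. C1 ends up bearing four different groups, hydrogen, O2, C3 and the oxazole ring, and the product is drawn with one configuration there.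

Both levels are run on one set of geometries, from B3LYP-D3(BJ)/def2-SVP; all energies are electronic energies in the gas phase; each reaction energy is taken between the separate, relaxed molecules of the two sides. At B3LYP/def2-SVP this step's reaction energy is -10.5 kcal/mol; at B3LYP-D3(BJ)/def2-SVP it is -15.7 kcal/mol; the shift is -5.2 kcal/mol. For this class (63 counted steps), shifts run from -9.4 kcal/mol to -5.6 kcal/mol in eight cases of ten, with a median of -7.3 kcal/mol; this step is not among those counted; it lies over that span. Given a further step of the class, the estimate of the reaction energy at B3LYP-D3(BJ)/def2-SVP is the value at B3LYP/def2-SVP less 7.3 kcal/mol, allowing 2.1 kcal/mol (how far that span reaches from its median); what the margin covers is the shift's spread among the counted steps, not the error of either level. On this step: -10.5 kcal/mol less 7.3 kcal/mol gives -17.8 kcal/mol; at B3LYP-D3(BJ)/def2-SVP the calculation gives -15.7 kcal/mol; the difference, 2.1 kcal/mol, is inside the margin; a step beyond the span's end nearer the median can still lie inside the margin, which is the span's longer side. On the same geometries the more reliable ωB97M-V/def2-TZVP gives this step a reaction energy of -27.5 kcal/mol.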